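Start with the groups on the reacting atoms, as drawn in `CC(=O)O[C:3]1=[CH:8][CH2:6][S:4](=O)(=O)[C@@H:5]1C>>CC(=O)O/[C:3]([CH:8]=[CH2:6])=[CH:5]\C.O=[S:4]=O`. The ring has five atoms: C3, C8, C6, S4 and C5. S4 carries two oxygens and stands between C5 and C6. C5 bears a methyl group and one hydrogen. C6 is a methylene. C3 bears an acetoxy group, bound through oxygen, and holds a double bond to C8. Now I read across the arrow. Two bonds break: C5-S4 and C6-S4. The sulfur leaves with both oxygens as a molecule of its own. The four carbons C5, C3, C8 and C6 stay in one chain. C3-C5 rises to a double bond. C6-C8 rises to a double bond. C8-C3 drops to a single bond. The methyl and acetoxy groups stay on their carbons.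

As drawn, from left to right, this step is a cheletropic loss of sulfur dioxide from a 3-sulfolene to a diene.

What would the structures alone lead someone to say? The forecaster reasoned that the methyl group on C5 would weaken C5-S4 and ease the barrier. It thought the ester group on C3 would stay conjugated on both sides and have a small net effect on the barrier. The forecaster judged that the carbon-sulfur bonds of the sulfone would be strong. It reasoned that trading two of them for one conjugated diene and a stable small molecule would be uphill in electronic energy.

I need a number now. Barriers are counted from the reactant at its lowest located minimum; unless something else is named they are given in electronic energy, in the gas phase, at ωB97M-V/def2-TZVP//B3LYP-D3(BJ)/def2-SVP. The saddle point comes out with a barrier in electronic energy above the reactant at its lowest located minimum at ωB97M-V/def2-TZVP//B3LYP-D3(BJ)/def2-SVP in the gas phase that comes to 32.4 kcal/mol. The blind forecast of 34.0 kcal/mol for the barrier in electronic energy above the reactant at its lowest located minimum at ωB97M-V/def2-TZVP//B3LYP-D3(BJ)/def2-SVP in the gas phase came out 1.6 kcal/mol too high, which counts as a hit.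

Next I keep the structures and swap the method. On the geometries optimised at B3LYP-D3(BJ)/def2-SVP, the saddle point's and those of the minima on both sides, the barrier in electronic energy above the reactant at its lowest located minimum in the gas phase comes to 18.9 kcal/mol at B3LYP-D3(BJ)/def2-SVP, 29.2 kcal/mol at M06-2X/6-31G(d), 30.4 kcal/mol at M06-2X/def2-TZVP, 27.9 kcal/mol at ωB97X-D/6-311+G(d,p) and 32.4 kcal/mol at ωB97M-V/def2-TZVP. I set each one against the geometry's own level. First, set against B3LYP-D3(BJ)/def2-SVP, M06-2X/6-31G(d)//B3LYP-D3(BJ)/def2-SVP raises the barrier, counted from the reactant at its lowest located minimum, by 10.4 kcal/mol, both in electronic energy in the gas phase. Second, set against B3LYP-D3(BJ)/def2-SVP, M06-2X/def2-TZVP//B3LYP-D3(BJ)/def2-SVP raises the barrier, counted from the reactant at its lowest located minimum, by 11.5 kcal/mol, both in electronic energy in the gas phase. Third, set against B3LYP-D3(BJ)/def2-SVP, ωB97X-D/6-311+G(d,p)//B3LYP-D3(BJ)/def2-SVP raises the barrier, counted from the reactant at its lowest located minimum, by 9.0 kcal/mol, both in electronic energy in the gas phase.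

Then I change the medium. Going from the gas phase to a conductor-like polarizable continuum model of acetonitrile at B3LYP-D3(BJ)/def2-SVP, in electronic energy, moves the barrier, counted from the reactant at its lowest located minimum, by 0.6 kcal/mol, which counts as about the same. Going from the gas phase to the SMD (solvation model based on density) continuum model of acetonitrile at B3LYP-D3(BJ)/def2-SVP, in electronic energy, moves the barrier, counted from the reactant at its lowest located minimum, by 0.5 kcal/mol, which counts as about the same. Going from the gas phase to a conductor-like polarizable continuum model of toluene at B3LYP-D3(BJ)/def2-SVP, in electronic energy, moves the barrier, counted from the reactant at its lowest located minimum, by 0.4 kcal/mol, which counts as about the same. Going from the gas phase to the SMD (solvation model based on density) continuum model of toluene at B3LYP-D3(BJ)/def2-SVP, in electronic energy, moves the barrier, counted from the reactant at its lowest located minimum, by 0.2 kcal/mol, which counts as about the same.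

Where does the step lead? The path has a 13.8 kcal/mol reaction energy in electronic energy between the minima at the two ends of the path at ωB97M-V/def2-TZVP//B3LYP-D3(BJ)/def2-SVP in the gas phase. It also has a 1.3 kcal/mol reaction energy in electronic energy between the minima at the two ends of the path at B3LYP-D3(BJ)/def2-SVP in the gas phase. Separation brings a 16.5 kcal/mol reaction energy in electronic energy between the separate, relaxed molecules of the two sides at ωB97M-V/def2-TZVP//B3LYP-D3(BJ)/def2-SVP in the gas phase. The blind forecast of 16.0 kcal/mol for the reaction energy in electronic energy between the separate, relaxed molecules of the two sides at ωB97M-V/def2-TZVP//B3LYP-D3(BJ)/def2-SVP in the gas phase came out 0.5 kcal/mol too low, which counts as a hit.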